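I start with what is drawn. The diene is `FC(F)(F)/[CH:3]=[CH:1]/[CH:8]=[CH2:7]`. Its C3 end bears the trifluoromethyl group. Its C7 end is a plain methylene. The other molecule is `O=[N+]([O-])[CH:2]=[CH2:9]`, with the nitro group on C2 and a bare methylene at C9. The product is `O=[N+]([O-])[C@@H:2]1[CH2:7][CH:8]=[CH:1][C@@H:3](C(F)(F)F)[CH2:9]1`, a six-membered ring.

Which bonds must change? C7-C2 forms. C3-C9 forms. C8-C1 rises to a double bond. C7-C8 drops to a single bond, C1-C3 drops to a single bond, and C2-C9 drops to a single bond. At the transition state the reacting atoms form a ring of six atoms, and the shape is exo.

How high would one put the climb from the structures alone? The forecaster reasoned that the trifluoromethyl group should leave the diene electron poor. It reasoned that the nitro group should do the same to the other partner. The forecaster concluded that the usual pairing of a donor with an acceptor would be missing, so the barrier should stand above that of a diene with an alkyl or alkoxy group. For the reaction energy, the forecaster argued that two pi bonds would be traded for two sigma bonds as the ring closes, and that the two substituents should change this little.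

Now I need an energy, and I fix my convention: what follows is electronic energy at ωB97M-V/def2-TZVP on geometries from B3LYP-D3(BJ)/def2-SVP in the gas phase wherever nothing else is named, with each barrier counted from the separated molecules. For the saddle point I get a barrier in electronic energy above the separated molecules at ωB97M-V/def2-TZVP//B3LYP-D3(BJ)/def2-SVP in the gas phase that comes to 16.4 kcal/mol. On the height of the climb, the blind forecast of 25.0 kcal/mol for the barrier in electronic energy above the separated molecules at ωB97M-V/def2-TZVP//B3LYP-D3(BJ)/def2-SVP in the gas phase lies 8.6 kcal/mol over the calculated value. The far side of the path comes next, with a reaction energy of -52.0 kcal/mol in electronic energy between the separate, relaxed molecules of the two sides at ωB97M-V/def2-TZVP//B3LYP-D3(BJ)/def2-SVP in the gas phase. The blind forecast of -40.0 kcal/mol for the reaction energy in electronic energy between the separate, relaxed molecules of the two sides at ωB97M-V/def2-TZVP//B3LYP-D3(BJ)/def2-SVP in the gas phase lies 12.0 kcal/mol over the calculated value.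

I move on through the kinds of energy. Zero-point energy is my next stop: going from electronic energy to electronic energy with zero-point energy at B3LYP-D3(BJ)/def2-SVP in the gas phase raises the barrier, counted from the separated molecules, by 2.0 kcal/mol. Then the enthalpy: going from electronic energy to enthalpy at B3LYP-D3(BJ)/def2-SVP in the gas phase raises the barrier, counted from the separated molecules, by 1.1 kcal/mol. The free energy of activation is the difference in free energy between the transition state and the chosen starting point, and it is the quantity that enters the rate. In its harmonic form I find a barrier in free energy (harmonic, 1 atm) above the separated molecules at ωB97M-V/def2-TZVP//B3LYP-D3(BJ)/def2-SVP in the gas phase that comes to 31.8 kcal/mol. I treat the low modes after Grimme and obtain a barrier in free energy (low modes after Grimme, 1 atm) above the separated molecules at ωB97M-V/def2-TZVP//B3LYP-D3(BJ)/def2-SVP in the gas phase that comes to 32.4 kcal/mol. I change the standard state and have a barrier in free energy (low modes after Grimme, 1 M) above the separated molecules at ωB97M-V/def2-TZVP//B3LYP-D3(BJ)/def2-SVP in the gas phase that comes to 30.5 kcal/mol.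

From where do I count? The two partners can form a complex, and that is a second zero. From it the calculation has a barrier in electronic energy above the complex of the two partners at ωB97M-V/def2-TZVP//B3LYP-D3(BJ)/def2-SVP in the gas phase that comes to 18.5 kcal/mol. In free energy the same zero yields a barrier in free energy (low modes after Grimme, 1 atm) above the complex of the two partners at ωB97M-V/def2-TZVP//B3LYP-D3(BJ)/def2-SVP in the gas phase that comes to 22.0 kcal/mol. On the geometry level itself, counted from the complex of the two partners the barrier in electronic energy at B3LYP-D3(BJ)/def2-SVP in the gas phase is 5.1 kcal/mol higher than counted from the separated molecules. Keep basis-set superposition in mind: with a double-zeta basis, partners that sit close use each other's basis functions, so the complex and the saddle point both come out a few kcal/mol too low relative to the separated molecules.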